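`C[C:9](C)=[S+:2][O-:8].COC(C[C:6]#[CH:3])OC`

C9-C3 and O8-C6 are the two bonds that have to be made in `C[C:9](C)=[S+:2][O-:8].COC(C[C:6]#[CH:3])OC>>COC(C[C:6]1=[CH:3][C:9](C)(C)[S:2][O:8]1)OC`. As drawn, from left to right, this step is a 1,3-dipolar cycloaddition of a sulfine (a thiocarbonyl oxide) to an alkyne.

What does each molecule bring? The sulfine `C[C:9](C)=[S+:2][O-:8]` has two methyl groups on C9, and C9 is double-bonded to S2. S2 bears a positive formal charge and is joined to O8, which bears a negative one. The alkyne `[CH:3]#[C:6]CC(OC)OC` has a hydrogen on C3, and C3 is triple-bonded to C6. C6 carries a methylene group, and this leads to a carbon with two methoxy groups and a hydrogen.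

What stands on the right? The product `COC(C[C:6]1=[CH:3][C:9](C)(C)[S:2][O:8]1)OC` is one neutral molecule with a five-membered ring of C6, C3, C9, S2 and O8.

Which bonds are new, and which are gone? C9-C3 is a new bond, and O8-C6 closes the ring. No bond breaks outright. C9-S2 drops to a single bond, and C3-C6 drops to a double bond.

What sits at the reacting atoms in the product? C9 is bonded to two methyl carbons, S2 and C3. O8 bridges S2 and C6, and S2 and O8 carry no formal charge.

Electronic energies in the gas phase are used throughout; both levels are run on one set of geometries, from B3LYP-D3(BJ)/def2-SVP; a reaction energy is the difference between the separate, relaxed molecules of the two sides. At B3LYP/def2-SVP this step's reaction energy is -53.9 kcal/mol; at B3LYP-D3(BJ)/def2-SVP it is -61.2 kcal/mol, a shift of -7.3 kcal/mol. Within the class, over 679 counted steps, the same change of level shifts the reaction energy by -8.7 kcal/mol in the median, by -10.6 kcal/mol to -6.5 kcal/mol in eight of ten; this step, one of those counted, lies inside that span. As to a further step of the class, take 8.7 kcal/mol off the value at B3LYP/def2-SVP, and the result estimates that step's reaction energy at B3LYP-D3(BJ)/def2-SVP, allowing 2.2 kcal/mol, as far as that span reaches from the median; the margin tells how well the one level can stand in for the other in this class, not how accurate either is. On this step: -53.9 kcal/mol less 8.7 kcal/mol gives -62.6 kcal/mol; at B3LYP-D3(BJ)/def2-SVP the calculation gives -61.2 kcal/mol, a gap of 1.4 kcal/mol, inside the margin. Oxidised sulfur needs a larger basis than def2-SVP. On the same geometries the more reliable ωB97M-V/def2-TZVP gives this step a reaction energy of -49.9 kcal/mol.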